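What exactly changes between the two sides of this step, and at which atoms?

Begin with the groups on the reacting atoms in `C[Si:5](C)(C)[N:7]1CC[C:9]1=[O:4]>>C[Si:5](C)(C)[O:4][C:9]1=[N:7]CC1`: N7 bears the silicon Si5, and next to N7 stands C9, which bears O4. The step drawn here, read from left to right, is a 1,3-shift of a silyl group from nitrogen to oxygen.

The reactant is a cyclic amide with a four-membered ring, made of N7, C9 and two methylene carbons. Si5 carries three methyl groups, and its fourth bond goes to N7. N7 has three single bonds: to Si5, to C9 and to a ring methylene. C9 is the carbonyl carbon, double-bonded to O4 and single-bonded to the other ring methylene. The product is a cyclic imidate: N7 has two neighbours, C9 and its methylene, and O4 stands between C9 and Si5. On the product side Si5-O4 is the new bond, and Si5-N7 is gone. N7-C9 rises to a double bond. C9-O4 drops to a single bond.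

The geometries come from B3LYP-D3(BJ)/def2-SVP and stay the same at both levels; a reaction energy is the difference between the reactant and the product, each at its lowest located minimum; the comparison is of electronic energies in the gas phase. From M06-2X/def2-TZVP to ωB97M-V/def2-TZVP this step's reaction energy goes from 7.0 kcal/mol to 8.2 kcal/mol: a shift of +1.2 kcal/mol. Over 198 counted steps of this class, the same change of level shifts the reaction energy by +0.9 kcal/mol in the median, by +0.5 kcal/mol to +1.4 kcal/mol in eight of ten; this step, one of those counted, lies inside that span. For a further step in this class, the class's rule gives its reaction energy at ωB97M-V/def2-TZVP as the one at M06-2X/def2-TZVP plus 0.9 kcal/mol, give or take 0.5 kcal/mol, that span's farthest reach from its median; it is the shift's spread that the margin measures: how near either level comes to the true value is another matter. For this step the rule yields 7.0 kcal/mol plus 0.9 kcal/mol, that is 7.9 kcal/mol; at ωB97M-V/def2-TZVP the calculation gives 8.2 kcal/mol; 0.3 kcal/mol apart, inside the margin.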